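What could the forecaster see? The drawing of the reaction, `O=[c:9]1[o:7][cH:1][cH:8][nH:4]1>>[CH2:1]=[C:8]=[NH:4].O=[C:9]=[O:7]`, and the list of bonds that change. What it could not see was any energy or any distance. The drawn reactant is a five-membered ring of O7, C9, N4, C8 and C1, with a carbonyl oxygen on C9. C9-N4 breaks and C1-O7 breaks, so C9 leaves with O7 as carbon dioxide, and C1, C8 and N4 remain as a chain. C8-H8 breaks and C1-H8 forms, so H8 moves from C8 to C1. Three bonds break and one forms.

The forecaster reasoned that the transition state would have to pay for lost ring conjugation, for partly broken ring bonds and for a hydrogen bridging two carbons. The forecaster inferred a figure for the barrier from those costs. The forecaster expected C9-N4 to be strongly stretched because the nitrogen lone pair would have to rehybridize. It reasoned that H8 would stand closer to C1 than to C8 because the shift would complete the product's electronic structure. The forecaster concluded that the transition state would be late and the geometry more product-like than reactant-like.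

Now the calculation, one question at a time. Does the path pass through one crossing or several? The path has a single stage. Its saddle point carries a single imaginary frequency of 223i cm-1. What has to be known next is the height of that saddle point, and a height needs terms: unless something else is named, an energy here is an electronic energy at ωB97M-V/def2-TZVP on geometries from B3LYP-D3(BJ)/def2-SVP in the gas phase, and a barrier is counted from the minimum at the reactant end of the path. Does the height depend on the method? With the saddle point and the minima on both sides kept as optimised at B3LYP-D3(BJ)/def2-SVP, the barrier in electronic energy above the minimum at the reactant end of the path in the gas phase comes to 82.7 kcal/mol at B3LYP-D3(BJ)/def2-SVP, 84.3 kcal/mol at M06-2X/def2-TZVP and 81.3 kcal/mol at ωB97M-V/def2-TZVP. The blind forecast of 78.0 kcal/mol for the barrier in electronic energy above the minimum at the reactant end of the path at ωB97M-V/def2-TZVP//B3LYP-D3(BJ)/def2-SVP in the gas phase was 3.3 kcal/mol too low. The step as a whole has a reaction energy in electronic energy between the minima at the two ends of the path at ωB97M-V/def2-TZVP//B3LYP-D3(BJ)/def2-SVP in the gas phase that comes to 11.0 kcal/mol.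

Next, the distances, bond by bond. The ring bond at nitrogen starts from C9-N4 measuring 1.38 Å at the reactant end of the path and stands at C9-N4 measuring 2.72 Å at the transition state. The forecast of 2.05 Å for C9-N4 was 0.67 Å too short. And the migrating hydrogen? On its receiving side, the optimised structure has C1-H8 measuring 1.83 Å, against C1-H8 measuring 1.09 Å at the product end of the path. The blind forecast of 1.35 Å for C1-H8 at the transition state was 0.48 Å too short. On its departing side, the computed geometry offers C8-H8 measuring 1.09 Å at the reactant end of the path and C8-H8 measuring 1.15 Å at the transition state. C8-H8 at the transition state, 1.15 Å, is shorter than C1-H8, 1.83 Å. The blind forecast that H8 would stand closer to C1 than to C8 does not hold. The remaining ring bond offers C1-O7 measuring 1.37 Å at the reactant end of the path and C1-O7 measuring 2.35 Å at the transition state.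

What moves in the crossing itself? Of the stretching of the four forming and breaking bonds in the imaginary mode, C1-H8 makes up 48%. Of the stretching of the four forming and breaking bonds in the imaginary mode, C1-O7 makes up 39%. For the other two, of the stretching of the four forming and breaking bonds in the imaginary mode, C9-N4 makes up 11%. Likewise, of the stretching of the four forming and breaking bonds in the imaginary mode, C8-H8 makes up 2%.

Distances of different bonds still need a common scale: bond orders are Wiberg bond orders in the IAO basis and charges are IAO charges, at B3LYP-D3(BJ)/def2-SVP. How far has each bond come on that scale? C9-N4 has covered 98% of the way to its product bond order at the transition state, and C1-O7 has covered 90% of the way to its product bond order. For the hydrogen, C1-H8 has covered 14% of the way to its product bond order, and C8-H8 has covered 18% of the way to its product bond order. The saddle point also shows N4-C8 with a bond order of 1.78 and C9-O7 with a bond order of 1.85. What of the whole? On average the four forming and breaking bonds stand at 55% of their change in bond order, with a synchronicity of 0.53 at the transition state. The blind forecast that the transition state would be late does not hold: this is a central transition state.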